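Look closely at the two sides of this step, class, before anything else: `c1c2nc(S[C@@H]([C:5](=O)[O-:8])c3ccccc3)n(N)c(=O)c2cc(Br)c1.C[CH2:6][Br:9]>>c1cc2c(c(=O)n(c(S[C@@H]([C:5]([O:8][CH2:6]C)=O)c3ccccc3)n2)N)cc1Br.[Br-:9]`. What came to mind on seeing them? The forecaster pictured O8 attacking C6 from the back and pushing out Br9. Now read the drawing yourself. In the product O8 is bonded to C6, and Br9 has left as bromide. The drawing shows a displacement of halide from an alkyl halide by a carboxylate.

The forecaster reasoned that an anion with nothing around it should attack strongly and that bromide should leave well. The forecaster judged that attraction between ion and dipole should bring the electronic energy of the saddle point close to that of the separated partners. What would push the barrier up from there? The forecaster expected a delocalised and rather soft carboxylate to cost a little, and the methyl group on C6 would add a little more. The forecaster reasoned that the charge should be steadied by the nearby ring and the sulfur of the substrate, and that some of this help should be lost as the charge moves to bromide. The forecaster argued that the largest item should be the free-energy cost of bringing two species together at one atmosphere. The forecaster concluded that these items should give one free energy barrier from the separated molecules, and it named a figure. And the geometry? The forecaster expected C6-Br9 to be stretched beyond its normal length at the saddle point, and O8-C6 should stand longer there than in the finished ester.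

Now you may look at the calculation. Energies and structures were taken from the neural network potential OrbMol v2. For the energies, the measure is gas-phase free energy (low modes treated after Grimme, 1 atm and 298 K), from the separate molecules, where nothing else is named. How high is the step, then? This step carries a 19.7 kcal/mol barrier. The blind forecast of 15.0 kcal/mol for the barrier proved 4.7 kcal/mol too low. The barrier rests on one initial conformer.

GFN2-xTB yielded both the charges and the Wiberg bond orders. With that said, what do the bonds look like at the saddle point? The transition state carries an O8-C6 bond order of 0.30 in the transition structure, with a C6-Br9 bond order of 0.53 and a C5-O8 bond order of 1.43.

Take the forming bond. The product side has O8-C6 at 1.47 Å at the path's product end, and the saddle point has O8-C6 of length 2.02 Å at the saddle. The forecast of 2.03 Å for O8-C6 proved 0.01 Å too long.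

And C6-Br9? The bromoethane has C6-Br9 measuring 1.98 Å at the path's reactant end, and the saddle point has a C6-Br9 distance of 2.50 Å at the saddle. The guess of 2.38 Å for C6-Br9 proved 0.12 Å too short. The potential aims to copy ωB97M-V in def2-TZVPD.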